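The bonds at stake in `O=[C:4]=[CH2:1].C[Si](C)(C)[CH:8]=[C:2]=O>>C[Si](C)(C)[C@@H:8]1[C:4](=O)[CH2:1][C:2]1=O` are four. C1-C2 and C4-C8 are the new bonds. C1-C4 drops to a single bond, and C8-C2 drops to a single bond; no bond breaks as drawn. As drawn, from left to right, this step is a [2+2] cycloaddition of two ketenes to a cyclobutane-1,3-dione. Each reactant gives the ring two carbon atoms: C1 and C4 come from `[CH2:1]=[C:4]=O`, C2 and C8 from `C[Si](C)(C)[CH:8]=[C:2]=O`. The ring of the product runs through C1, C2, C8 and C4, with a carbonyl group on C2 and another on C4, while C8 bears the trimethylsilyl group and one hydrogen.

This discussion concerns one saddle point, located at B3LYP-D3(BJ)/def2-SVP in gas phase. The minima on both sides were optimised at that level as well, and every other level enters as a single point on those geometries. How high does the saddle point stand above the two separated molecules, and what energy lies between the two sides of the reaction? How far do those two numbers differ from level to level? The comparison ranks none of the levels; it is confined to this one saddle point.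

Barriers are counted from the separated molecules; unless something else is named they are given in electronic energy, in the gas phase, at B3LYP-D3(BJ)/def2-SVP. For the two ketenes, the calculation finds a barrier of 22.2 kcal/mol in electronic energy above the separated molecules at B3LYP-D3(BJ)/def2-SVP in the gas phase. The step comes with a reaction energy of -23.9 kcal/mol in electronic energy between the separate, relaxed molecules of the two sides at B3LYP-D3(BJ)/def2-SVP in the gas phase.

The next single point keeps the basis set and changes the functional: what does B3LYP/def2-SVP give? Here the saddle point lies at a barrier of 27.1 kcal/mol in electronic energy above the separated molecules at B3LYP/def2-SVP//B3LYP-D3(BJ)/def2-SVP in the gas phase. Beside it stands a reaction energy of -17.5 kcal/mol in electronic energy between the separate, relaxed molecules of the two sides at B3LYP/def2-SVP//B3LYP-D3(BJ)/def2-SVP in the gas phase. Going from B3LYP-D3(BJ)/def2-SVP to B3LYP/def2-SVP//B3LYP-D3(BJ)/def2-SVP, in electronic energy in the gas phase, raises the barrier, counted from the separated molecules, by 4.9 kcal/mol.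

The remaining single point keeps the functional and changes the basis set: what does B3LYP-D3(BJ)/6-31G(d) give? The same saddle point now comes out with a barrier of 20.8 kcal/mol in electronic energy above the separated molecules at B3LYP-D3(BJ)/6-31G(d)//B3LYP-D3(BJ)/def2-SVP in the gas phase. For the two sides, the calculation yields a reaction energy of -25.7 kcal/mol in electronic energy between the separate, relaxed molecules of the two sides at B3LYP-D3(BJ)/6-31G(d)//B3LYP-D3(BJ)/def2-SVP in the gas phase. Going from B3LYP-D3(BJ)/def2-SVP to B3LYP-D3(BJ)/6-31G(d)//B3LYP-D3(BJ)/def2-SVP, in electronic energy in the gas phase, lowers the barrier, counted from the separated molecules, by 1.4 kcal/mol.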